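`C=C[C:2]#[N+:5][O-:7].O=C1C=CC(=O)[CH:9]=[C:4]1Cl`

Both reactions join the same partner, `C=C[C:2]#[N+:5][O-:7]`, to a six-membered ring that carries two carbonyl groups, and the reacting double bond of that ring is C9-C4. The chloro member has `O=C1C=CC(=O)[C:4](Cl)=[CH:9]1`, with chlorine on C4. The methoxycarbonyl member has `COC(=O)[C:4]1=[CH:9]C(=O)C=CC1=O`, with the ester group on C4. In both, C9 carries a hydrogen, and each of the two carbons is bonded to a ring carbonyl carbon. Two bonds form: C2-C9 and O7-C4. C9-C4 drops to a single bond, and C2-N5 is drawn as a double bond in the product. The group that varies thus sits on an atom that gains a bond, and its neighbour C9 gains the other one.

The forecaster reasoned that the filled orbital of the dipole would meet the empty orbital of the quinone. It expected the barrier to fall as the quinone became more electron-deficient. It thought that the ester would lower the empty orbital and would take up negative charge building at C4. It reasoned that chlorine would withdraw only inductively and would offer no such sink. The forecaster judged that the size of the ester at C4 would be outweighed by this electronic gain. The forecaster expected the methoxycarbonyl member to have the lower barrier, and it guessed the size of the gap.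

Energies are given in electronic energy at ωB97M-V/def2-TZVP//B3LYP-D3(BJ)/def2-SVP in the gas phase, unless something else is named, and a barrier is counted from the separated molecules. Concerning the direction of the effect, the blind forecast that the methoxycarbonyl member would have the lower barrier holds: the barrier in electronic energy above the separated molecules at ωB97M-V/def2-TZVP//B3LYP-D3(BJ)/def2-SVP in the gas phase for the chloro member, 9.7 kcal/mol, is higher than that for the methoxycarbonyl member, 6.9 kcal/mol. The blind forecast of 2.0 kcal/mol for the gap by which the methoxycarbonyl member would lie below the other, both barriers taken in electronic energy above the separated molecules at ωB97M-V/def2-TZVP//B3LYP-D3(BJ)/def2-SVP in the gas phase, came out 0.8 kcal/mol too small, which counts as a hit. Set side by side, the two members differ in one group on C4, and the barrier in electronic energy above the separated molecules at ωB97M-V/def2-TZVP//B3LYP-D3(BJ)/def2-SVP in the gas phase of the methoxycarbonyl member lies 2.8 kcal/mol below that of the chloro member.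

What do the two transition states look like with these groups in place? The bond to ask about is O7-C4, which closes on the carbon that carries the group, and then C2-C9 at its neighbour. By bond order is meant the Wiberg bond order in the IAO basis, at B3LYP-D3(BJ)/def2-SVP. The two members are about the same in the C2-C9 distance, the O7-C4 distance, the share of its change in bond order that C2-C9 has made and the share of its change in bond order that O7-C4 has made, all at the transition state. Taking the two new bonds within each member, at the transition state of the chloro member, O7-C4 is less advanced than C2-C9; at the transition state of the methoxycarbonyl member, C2-C9 is further along than O7-C4. As to where the saddle point sits on the path, the transition state is early in both members.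

The step ends in the cycloadducts `C=CC1=NO[C@]2(Cl)C(=O)C=CC(=O)[C@H]12` and `C=CC1=NO[C@]2(C(=O)OC)C(=O)C=CC(=O)[C@H]12`, for which the reaction energy in electronic energy between the separate, relaxed molecules of the two sides at ωB97M-V/def2-TZVP//B3LYP-D3(BJ)/def2-SVP in the gas phase for the chloro member, -44.0 kcal/mol, and that for the methoxycarbonyl member, -44.8 kcal/mol, are about the same. For the reader who wants to see how far the effect hangs on the method, the barrier in electronic energy above the separated molecules at B3LYP-D3(BJ)/def2-SVP in the gas phase for the chloro member, 4.9 kcal/mol, is higher than that for the methoxycarbonyl member, 1.3 kcal/mol.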